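A: Start with the bonds. In `C/[CH:3]=[C:9](/C)[NH:2][CH:1](N)[CH3:6]` the methyl carbon C6 is attached to C1. In `C[CH:3](/[C:9](C)=[NH+:2]/[CH-:1]N)[CH3:6]` it is attached to C3. C6-C3 forms and C1-C6 breaks, all in the same step.

B: A methyl group that leaves one carbon and arrives at another. What lies between the two carbons?

A: C1 is bonded to N2, N2 to C9, and C9 is doubly bonded to C3. As drawn, C9-C3 drops to a single bond, and the double bond of the product runs from C9 to N2.

B: And the formal charges?

A: The reactant is drawn with none. The product is drawn with a positive charge on N2 and a negative charge on C1, which keeps its amino group and one hydrogen.

B: Then my questions are these. How high is the saddle point for moving C6 across? Where does the charge-separated product lie against the reactant? And how do both numbers depend on the level chosen?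

A: The convention comes before any number: the level is B3LYP-D3(BJ)/def2-SVP in the gas phase and the energies are given in electronic energy, unless something else is named; a barrier is counted from the minimum at the reactant end of the path.

B: Good. The geometries were optimised there. What does that level give for the step?

A: The methyl shift has a barrier in electronic energy above the minimum at the reactant end of the path at B3LYP-D3(BJ)/def2-SVP in the gas phase that comes to 89.2 kcal/mol. For the product side the computed result is a reaction energy in electronic energy between the minima at the two ends of the path at B3LYP-D3(BJ)/def2-SVP in the gas phase that comes to 28.9 kcal/mol.

B: Now keep those structures and take single points. Which level is next?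

A: With the next level the calculation finds a barrier in electronic energy above the minimum at the reactant end of the path at M06-2X/def2-TZVP//B3LYP-D3(BJ)/def2-SVP in the gas phase that comes to 96.1 kcal/mol. As for the difference, in electronic energy in the gas phase, the change from B3LYP-D3(BJ)/def2-SVP to M06-2X/def2-TZVP//B3LYP-D3(BJ)/def2-SVP raises the barrier, counted from the minimum at the reactant end of the path, by 7.0 kcal/mol.

B: And the product there?

A: The two ends of the path are separated by a reaction energy in electronic energy between the minima at the two ends of the path at M06-2X/def2-TZVP//B3LYP-D3(BJ)/def2-SVP in the gas phase that comes to 33.7 kcal/mol.

B: One level remains. Same questions.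

A: The saddle point for the transfer of C6 comes with a barrier in electronic energy above the minimum at the reactant end of the path at ωB97M-V/def2-TZVP//B3LYP-D3(BJ)/def2-SVP in the gas phase that comes to 96.2 kcal/mol. Set against the starting level, in electronic energy in the gas phase, the change from B3LYP-D3(BJ)/def2-SVP to ωB97M-V/def2-TZVP//B3LYP-D3(BJ)/def2-SVP raises the barrier, counted from the minimum at the reactant end of the path, by 7.1 kcal/mol.

B: And the reaction energy?

A: For reactant and product this last single point yields a reaction energy in electronic energy between the minima at the two ends of the path at ωB97M-V/def2-TZVP//B3LYP-D3(BJ)/def2-SVP in the gas phase that comes to 35.3 kcal/mol.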